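`O=[C:9]=[CH:5]Cl.CC[C:3](C)=[C:7]=O>>CC[C@@:3]1(C)[C:9](=O)[C@H:5](Cl)[C:7]1=O`

`O=[C:9]=[CH:5]Cl.CO[C:3](C)=[C:7]=O>>CO[C@@:3]1(C)[C:9](=O)[C@H:5](Cl)[C:7]1=O`

Taken from left to right as drawn, the one reaction is a [2+2] cycloaddition of two ketenes to a cyclobutane-1,3-dione and so is the other.

The ethyl member and the methoxy member start from the same ketene on the left-hand side: its C5 bears chlorine and hydrogen and is doubly bonded to C9, which carries the oxygen. The other ketene on the left has C3 doubly bonded to C7, with the oxygen on C7 and a methyl group on C3. On the right-hand side of each reaction stands a single molecule, a four-membered ring with two ketone groups opposite one another. In both members C5-C7 forms and C9-C3 forms, two new bonds that close the ring of C3, C9, C5 and C7. C5-C9 drops to a single bond and C3-C7 drops to a single bond, so the two carbon-carbon double bonds of the left-hand side are gone on the right. The one group that changes stands on C3: the ethyl member has an ethyl group there, bound through carbon, and the methoxy member has a methoxy group, bound through oxygen. On both sides this group sits directly on an atom whose bonds change: on the doubly bonded carbon C3 of the ketene on the left, and on the ring carbon C3 between C7 and C9 on the right.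

Which member has the lower, that is the more negative, reaction energy is said only for differences above 1.0 kcal/mol; the four reaction energies are electronic energies, computed at B3LYP-D3(BJ)/def2-SVP; in the solvent model no structure is relaxed again: reactants and products stand as optimised in the gas phase; one definition serves both members: right-hand side less left-hand side, taken between the separate, relaxed molecules of the two sides.

The ethyl member's reaction energy in the gas phase amounts to -34.7 kcal/mol, the methoxy member's to -39.0 kcal/mol: the methoxy member is lower in reaction energy by 4.3 kcal/mol.

The ethyl member has a reaction energy of -36.2 kcal/mol in a conductor-like polarizable continuum model of toluene, the methoxy member one of -40.0 kcal/mol; the methoxy member's reaction energy is the lower of the two, by 3.8 kcal/mol.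

The difference, the methoxy member's reaction energy less the ethyl member's, is itself a reaction energy: that of a formal exchange, the methoxy member's reaction run forwards and the ethyl member's run backwards.

The shifts from the gas phase to the conductor-like model of toluene are -1.5 kcal/mol (the ethyl member) and -1.0 kcal/mol (the methoxy member); the difference reads -4.3 kcal/mol in the gas phase and -3.8 kcal/mol in the conductor-like model of toluene and so changes by 0.5 kcal/mol.

The count for this class covers 31 pairs built from 32 reactions: the median shift of a reaction energy is 1.3 kcal/mol in size, the median change of a difference 0.1 kcal/mol; eight in ten differences change by 0.2 kcal/mol or less; for the 25 pairs that can be ranked in the gas phase, the ranking in the conductor-like model of toluene is the same in 24, reversed in none and too close to call in 1; this pair is part of that count.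

If the pair is a new one of this class, carry the difference in the gas phase over unchanged; eight times out of ten the difference in the conductor-like model of toluene lies within 0.2 kcal/mol of that; of the 25 ranked pairs the ranking survives in 24; single reaction energies are shifted at least twice as much, 1.3 kcal/mol against 0.1 kcal/mol in the median; the counts compare one setting with the other and give no verdict on the continuum model.

This pair's own difference changes by 0.5 kcal/mol between the two settings, outside the rule's 0.2 kcal/mol; the ranking is the same both times: the methoxy member lies lower in the gas phase and in the conductor-like model of toluene.

How often such an estimate holds was counted on some computed cases of the class; for further cases it may hold less often.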